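`CC1(C)Cc2nc(-c3ccc(Br)s3)ccc2[C:5](=[O:8])C1.[FeH2:7]<-1<-2(<-[C-]#[O+])<-[P:9](CC[NH:4]1CC[P:6]2(C)C)(C)C`

Two hydrides, H7a and H7b, sit on iron Fe7 in this step: `CC1(C)Cc2nc(-c3ccc(Br)s3)ccc2[C:5](=[O:8])C1.[FeH2:7]<-1<-2(<-[C-]#[O+])<-[P:9](CC[NH:4]1CC[P:6]2(C)C)(C)C>>CC1(C)Cc2nc(-c3ccc(Br)s3)ccc2[C@@H:5]([O-:8])C1.[FeH+:7]<-1<-2(<-[C-]#[O+])<-[NH:4](CC[P:6]2(C)C)CC[P:9]1(C)C`. At the start Fe7 bears carbon monoxide and an amine pincer with two dimethylphosphino arms. In the drawing an arrow marks a bond for which the ligand gives both electrons. The ketone holds its carbonyl carbon C5 in a six-membered ring fused to a pyridine ring, and that pyridine ring bears a bromothienyl group. At the start the two drawn molecules make up one complex. What happens here is the shift of a hydride from a pincer complex of iron to a carbonyl group, as far as the ion pair. By the drawing, C5-H7b forms, and Fe7-H7b breaks. Behind both energies and geometries stands OrbMol v2, a neural network potential. All three points were computed with paired spins, as a singlet.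

The forecaster was given the drawing, the kind of step, the method and a note on the starting form, but no number. The forecaster read the iron as strongly hydridic, with two hydrides set opposite weak or mutually competing donors and two electron-rich phosphine arms, carrying only small methyl groups, pushing further density onto it, while carbon monoxide withdrew some density yet helped the metal tolerate the loss of H7b. It took the ketone for a good acceptor, since C5 was conjugated with an electron-poor pyridine ring bearing a bromothienyl group, which it mistakenly thought spread the charge developing on O8 (as C5 becomes saturated, the ring can stabilise that charge only inductively), and the gem-dimethyl group lay too remote from C5 to hinder much. The amine proton H4 was pictured hydrogen-bonding to O8 throughout, steadying the charge separation, and this outer-sphere bifunctional arrangement promised a low barrier even in the gas phase. The gas phase normally penalised charge separation, the forecaster reasoned, but here the ions stayed in close contact, the alkoxide held by a strong hydrogen bond and by electrostatic attraction to the cationic five-coordinate iron, whose remaining hydride H7a stabilised the vacant site. The forecaster judged that losing a carbonyl π bond while forming a carbon–hydrogen bond was roughly offset by the cost of separating charge, and it expected a near-thermoneutral, slightly uphill step. With near-balanced energetics and a reactive hydride, the saddle point was placed somewhat early to central, with C5 and H7b still far apart and the bond from Fe7 to H7b stretched only modestly from its resting length.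

OrbMol v2 approximates ωB97M-V/def2-TZVPD; a small network trained at this level on like steps corrected the electronic energies. Electronic energies include no zero-point energy, and a hydrogen moves in this step. Barriers are counted from the first minimum, as gas-phase electronic energy. The search located a saddle point 10.3 kcal/mol above the start. The start is one located arrangement of the partners, in one conformer, which need not be the lowest. For the barrier the guess was 9.0 kcal/mol, 1.3 kcal/mol too low. The second minimum sits 6.4 kcal/mol above the first; the guess for end minus start, 2.0 kcal/mol, ended up 4.4 kcal/mol too low. C5-H7b stands at 1.62 Å at the top; for C5-H7b at the saddle the guess, 1.62 Å, equals what was computed. Fe7-H7b comes to 1.67 Å at the top; the guess of 1.67 Å for Fe7-H7b in the transition structure met the computed value. At the top O8···H4 comes to 1.74 Å. At the end H4 is still on N4 and holds O8, and the two ions lie together as a pair. At the end H7b still bridges to Fe7, although the drawing gives no bond. No bond lengths are given for the start and the end, as too few were checked.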